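What has to happen to the atoms in this step: `C=CC[N+:1](=[CH2:5])[O-:2].CC(C)[C:8]#[CH:4]>>C=CC[N:1]1[CH2:5][C:8](C(C)C)=[CH:4][O:2]1`?

Two bonds have to be made, C5-C8 and O2-C4, and no pair of atoms loses its link outright. The step drawn here, read from left to right, is a 1,3-dipolar cycloaddition of a nitrone to an alkyne. On the left, the nitrone is built on three atoms, C5, N1 and O2. C5 is a methylene end, doubly bonded to N1; N1 carries the formal positive charge and an allyl group; O2 carries the formal negative charge. Its partner is a terminal alkyne, with one hydrogen on C4, an isopropyl group on C8 and a triple bond between these two carbons. On the right stands one neutral molecule, `C=CC[N:1]1[CH2:5][C:8](C(C)C)=[CH:4][O:2]1`, and the two formal charges are gone. C5-N1 drops to a single bond, and C8-C4 drops to a double bond. The new bonds join C5, with its two hydrogens, to the isopropyl-bearing C8, and O2 to C4, the carbon with the hydrogen. The product has a five-membered ring of N1, C5, C8, C4 and O2, with the allyl group on N1, now a neutral nitrogen with three single bonds.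

The two levels differ in how the energy is computed, not in the structures: the geometries are those of B3LYP-D3(BJ)/def2-SVP; all energies are electronic energies in the gas phase; a reaction energy is the difference between the separate, relaxed molecules of the two sides. This step's reaction energy is -42.0 kcal/mol at B3LYP/def2-SVP and -50.1 kcal/mol at B3LYP-D3(BJ)/def2-SVP: a shift of -8.1 kcal/mol. Within the class, over 416 counted steps, shifts run from -8.7 kcal/mol to -5.4 kcal/mol in eight cases of ten, with a median of -6.9 kcal/mol; among those counted, this step lies inside that span. For a further step in this class, take 6.9 kcal/mol off the value at B3LYP/def2-SVP, and the result estimates that step's reaction energy at B3LYP-D3(BJ)/def2-SVP, give or take 1.8 kcal/mol, as far as that span reaches from the median; the margin is on the shift between the two levels alone, not on how accurate either level is. On this step: -42.0 kcal/mol less 6.9 kcal/mol gives -48.9 kcal/mol; at B3LYP-D3(BJ)/def2-SVP the calculation gives -50.1 kcal/mol; the difference, 1.2 kcal/mol, is inside the margin.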